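In `COC(=O)[C:5]1=[CH:8][C@@H:1]2[C@@H](c3ccco3)C[C@H:9]1[O:6][C:2]2=O`, the carbonyl carbon C2 of the lactone bridge sits on C1, and the bridge oxygen O6 sits on C9. C5, next to C9, carries the ester group and is double-bonded to C8. The furyl group stands on the ring carbon next to C1, and a methylene group links that carbon to C9.

What do these atoms do? The step as drawn is `COC(=O)[C:5]1=[CH:8][C@@H:1]2[C@@H](c3ccco3)C[C@H:9]1[O:6][C:2]2=O>>COC(=O)[C:5]1=[CH:9]C[C@H](c2ccco2)[CH:1]=[CH:8]1.O=[C:2]=[O:6]`.

The step drawn here, read from left to right, is a retro-Diels-Alder loss of carbon dioxide from the bicyclic adduct of a 2-pyrone and an alkene.

Which bonds change? C1-C2 breaks, and C9-O6 breaks. O6-C2 rises to a double bond in carbon dioxide. In the ring, C1-C8 rises to a double bond, C5-C9 rises to a double bond, and C8-C5 drops to a single bond. What remains is `COC(=O)C1=CC[C@H](c2ccco2)C=C1`, beside `O=C=O`.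

What would the structures lead one to expect for the climb? The forecaster reasoned that the bicyclic frame would ease the barrier. Conjugation of the ester group with the emerging diene should ease it further.

And what of the energy of the whole step? The forecaster reasoned that two sigma bonds would be traded for one new carbon-carbon pi bond and the second carbon-oxygen pi bond of carbon dioxide. The exceptional stability of carbon dioxide should pull the step downhill, and opening the bicyclic frame and gaining conjugation should add to this.

How high is the barrier? Unless something else is named, an energy here is an electronic energy at ωB97M-V/def2-TZVP on geometries from B3LYP-D3(BJ)/def2-SVP in the gas phase, and a barrier is counted from the reactant at its lowest located minimum. The calculation finds a barrier of 38.7 kcal/mol in electronic energy above the reactant at its lowest located minimum at ωB97M-V/def2-TZVP//B3LYP-D3(BJ)/def2-SVP in the gas phase.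

The blind forecast of 32.0 kcal/mol for the barrier in electronic energy above the reactant at its lowest located minimum at ωB97M-V/def2-TZVP//B3LYP-D3(BJ)/def2-SVP in the gas phase was 6.7 kcal/mol too low.

What do other levels give on these geometries? With the saddle point and the minima on both sides kept as optimised at B3LYP-D3(BJ)/def2-SVP, the barrier in electronic energy above the reactant at its lowest located minimum in the gas phase comes to 32.3 kcal/mol at B3LYP-D3(BJ)/def2-SVP, 39.2 kcal/mol at M06-2X/def2-TZVP, 37.5 kcal/mol at PBE0-D3(BJ)/def2-SVP, 37.4 kcal/mol at ωB97X-D/def2-TZVP and 38.7 kcal/mol at ωB97M-V/def2-TZVP.

Each functional can also be set against the one that supplied the geometries. Against that reference, going from B3LYP-D3(BJ)/def2-SVP to M06-2X/def2-TZVP//B3LYP-D3(BJ)/def2-SVP, in electronic energy in the gas phase, raises the barrier, counted from the reactant at its lowest located minimum, by 6.9 kcal/mol. In the same way, going from B3LYP-D3(BJ)/def2-SVP to PBE0-D3(BJ)/def2-SVP//B3LYP-D3(BJ)/def2-SVP, in electronic energy in the gas phase, raises the barrier, counted from the reactant at its lowest located minimum, by 5.2 kcal/mol. Likewise, going from B3LYP-D3(BJ)/def2-SVP to ωB97X-D/def2-TZVP//B3LYP-D3(BJ)/def2-SVP, in electronic energy in the gas phase, raises the barrier, counted from the reactant at its lowest located minimum, by 5.1 kcal/mol.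

How far does a surrounding medium move the barrier? Four continuum treatments come next. The calculation has this for the first: going from the gas phase to a conductor-like polarizable continuum model of acetonitrile at B3LYP-D3(BJ)/def2-SVP, in electronic energy, moves the barrier, counted from the reactant at its lowest located minimum, by 0.9 kcal/mol, which counts as about the same. For the second, going from the gas phase to the SMD (solvation model based on density) continuum model of acetonitrile at B3LYP-D3(BJ)/def2-SVP, in electronic energy, moves the barrier, counted from the reactant at its lowest located minimum, by 0.7 kcal/mol, which counts as about the same. For the third, going from the gas phase to a conductor-like polarizable continuum model of toluene at B3LYP-D3(BJ)/def2-SVP, in electronic energy, moves the barrier, counted from the reactant at its lowest located minimum, by 0.4 kcal/mol, which counts as about the same. For the fourth, going from the gas phase to the SMD (solvation model based on density) continuum model of toluene at B3LYP-D3(BJ)/def2-SVP, in electronic energy, moves the barrier, counted from the reactant at its lowest located minimum, by 0.3 kcal/mol, which counts as about the same.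

Where does the step lead? This path has a reaction energy of -6.7 kcal/mol in electronic energy between the minima at the two ends of the path at ωB97M-V/def2-TZVP//B3LYP-D3(BJ)/def2-SVP in the gas phase. It also has a reaction energy of -9.2 kcal/mol in electronic energy between the minima at the two ends of the path at B3LYP-D3(BJ)/def2-SVP in the gas phase. The calculation adds a reaction energy of -2.7 kcal/mol in electronic energy between the separate, relaxed molecules of the two sides at ωB97M-V/def2-TZVP//B3LYP-D3(BJ)/def2-SVP in the gas phase.

The blind forecast of -14.0 kcal/mol for the reaction energy in electronic energy between the separate, relaxed molecules of the two sides at ωB97M-V/def2-TZVP//B3LYP-D3(BJ)/def2-SVP in the gas phase was 11.3 kcal/mol too low.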